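`C/[C:7](c1cccc(F)c1)=[S+:5]\[O-:9].FC(F)(F)[C:3]#[CH:8]`

Notes for later, sulfine step. Start with what the drawing shows. C7 carries a methyl group and a phenyl ring with a fluorine at a meta position, and it is double-bonded to S5. S5 has the positive formal charge, and O9, bonded to S5, has the negative one. In the other partner C3 and C8 are joined by the triple bond: C3 carries the trifluoromethyl group, and C8 is the terminal carbon with its one hydrogen. The reaction as drawn is `C/[C:7](c1cccc(F)c1)=[S+:5]\[O-:9].FC(F)(F)[C:3]#[CH:8]>>C[C@:7]1(c2cccc(F)c2)[S:5][O:9][C:3](C(F)(F)F)=[CH:8]1`. The step drawn here, read from left to right, is a 1,3-dipolar cycloaddition of a sulfine (a thiocarbonyl oxide) to an alkyne.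

Now read the bonds off the two sides. Two bonds form: C7-C8 and O9-C3. So the terminal carbon ends up on C7, and the carbon with the trifluoromethyl group ends up on O9. C7-S5 drops to a single bond and C8-C3 drops to a double bond. S5-O9 is drawn as a single bond on both sides, while the formal charges on S5 and O9 are gone in the drawn product. The ring of the product holds five atoms: C7, S5, O9, C3 and C8. C7 there has four single bonds: to the methyl carbon, to the aryl ring, to S5 and to C8. C3 keeps its trifluoromethyl group and C8 keeps its hydrogen.

Everything from here on needs numbers, so the conventions go first. For what comes next, energies are given in electronic energy at B3LYP-D3(BJ)/def2-SVP in the gas phase, unless something else is named, and a barrier is counted from the complex of the two partners. Likewise, by bond order is meant the Wiberg bond order in the IAO basis, by charge the IAO charge. The path runs in one stage.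

Where does the transition state lie? The transition state comes at 39% of the stretch of the path in which the bonds change. The atoms to look at there are C7 and C8, O9 and C3: at 39% of the stretch of the path in which the bonds change the electronic energy at B3LYP-D3(BJ)/def2-SVP in the gas phase is 16.4 kcal/mol above the complex of the two partners, with C7-C8 at 2.25 Å (bond order 0.32), O9-C3 at 2.09 Å (0.31). How far have the two new bonds come at that point? The two forming bonds have made 30% of their change in bond order at the transition state, on average: by that measure (under 40% early, over 60% late) it is early; where it lies on the way, in per cent of the stretch, is another measure. And how high is the climb? The step has a barrier in electronic energy above the complex of the two partners at B3LYP-D3(BJ)/def2-SVP in the gas phase that comes to 16.4 kcal/mol. Beside it stands a barrier in electronic energy above the complex of the two partners at ωB97M-V/def2-TZVP//B3LYP-D3(BJ)/def2-SVP in the gas phase that comes to 22.9 kcal/mol.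

Now back to C7-C8 and O9-C3: at 97% of the stretch of the path in which the bonds change the electronic energy at B3LYP-D3(BJ)/def2-SVP in the gas phase is 35.0 kcal/mol below the complex of the two partners, with C7-C8 at 1.66 Å (bond order 0.93), O9-C3 at 1.41 Å (1.00). The point at 97% of that stretch is not the path's end: its energy stands 19.9 kcal/mol above the minimum at the product end of the path. The step has a reaction energy of -54.9 kcal/mol in electronic energy between the minima at the two ends of the path at B3LYP-D3(BJ)/def2-SVP in the gas phase. A basis as small as def2-SVP describes oxidised sulfur poorly. B3LYP-D3(BJ)/def2-SVP puts this step's reaction energy too low: on the same geometries ωB97M-V/def2-TZVP gives -48.3 kcal/mol.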